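`N#C[S@:8]([S:9][CH3:2])=[O:6]>>[CH2:2]=[S:9].N#C[S:8][OH:6]`

`Brc1ccc([S@:8]([S:9][CH3:2])=[O:6])cc1>>[CH2:2]=[S:9].Brc1ccc([S:8][OH:6])cc1`

Each of the two reactions drawn here, read from left to right, is a syn elimination of a thiosulfinate over five centres, giving a thiocarbonyl compound and a sulfenic acid.

The single change between the two structures is the group on S8: a cyano group in the cyano member, a 4-bromophenyl group in the 4-bromophenyl member. The rest of the two reactants is identical. Each molecule is a thiosulfinate in which a methyl group, with C2 as its carbon, stands on S9, and S9 is joined to S8, which also carries O6 as a doubly bonded oxygen. In both members one bond forms and two break: H2-O6 forms, while H2-C2 and S9-S8 break. H2 thus passes from the methyl carbon to the oxygen. C2-S9 rises to a double bond, and O6 is singly bonded to S8 in the product. The changed group sits directly on a reacting atom, S8, which gives up its bond to S9. It is attached through the cyano carbon in the cyano member and through a ring carbon in the 4-bromophenyl member, where bromine stands on the opposite ring position. C2 and S9 leave as thioformaldehyde in both members. The second product is a sulfenic acid that keeps the changed group on S8 and has the former H2 on O6.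

The geometries come from B3LYP-D3(BJ)/def2-SVP for both levels; both members' barriers are counted from the reactant at its lowest located minimum; two barriers that lie 1.0 kcal/mol or less apart count as too close to call; every barrier below is an electronic energy in the gas phase.

The barriers at B3LYP-D3(BJ)/def2-SVP are 15.8 kcal/mol for the cyano member and 18.3 kcal/mol for the 4-bromophenyl member; the gap is 2.5 kcal/mol, and the lower barrier is the cyano member's.

For the cyano member the barrier at ωB97M-V/def2-TZVP is 28.7 kcal/mol, for the 4-bromophenyl member it is 29.9 kcal/mol, a gap of 1.2 kcal/mol with the cyano member as the lower.

From B3LYP-D3(BJ)/def2-SVP to ωB97M-V/def2-TZVP the cyano member's barrier moves by +12.9 kcal/mol and the 4-bromophenyl member's by +11.6 kcal/mol: the gap (the 4-bromophenyl member's barrier less the cyano member's) goes from +2.5 kcal/mol to +1.2 kcal/mol and so moves by 1.3 kcal/mol.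

Across 87 counted pairs of 71 reactions in this class, a single barrier moves by a median of 11.2 kcal/mol, the gap of a pair by a median of 0.7 kcal/mol, signs left aside; eight of ten gaps stay within 1.3 kcal/mol; of the 39 pairs whose gap is called at B3LYP-D3(BJ)/def2-SVP, the order at ωB97M-V/def2-TZVP is the same in 30, the reverse in 1 and too close to call in 8; this pair is among those counted.

Turning to a further pair of the class, the gap at ωB97M-V/def2-TZVP is usually found within 1.3 kcal/mol of the gap at B3LYP-D3(BJ)/def2-SVP; a single barrier is another matter: its median move, 11.2 kcal/mol, is at least twice the gap's, 0.7 kcal/mol; these numbers leave aside how near either level comes to the truth.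

With 1.3 kcal/mol, the move of this pair's gap lies within the allowance of 1.3 kcal/mol; and the order stands: the lower barrier is the cyano member's at B3LYP-D3(BJ)/def2-SVP and at ωB97M-V/def2-TZVP.

How often such an estimate holds was counted on some computed cases of the class; for further cases it may hold less often.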